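Two bonds have to be made in `Fc1c(F)c(F)c([N:3]=[N+:6]=[N-:2])c(F)c1F.O=C(C(F)(F)F)[CH:8]=[CH2:1]>>O=C(C(F)(F)F)[C@H:8]1[N:3](c2c(F)c(F)c(F)c(F)c2F)[N:6]=[N:2][CH2:1]1`: N3-C8 and N2-C1. As drawn, from left to right, this step is a 1,3-dipolar cycloaddition of an azide to an alkene. In the drawn structures N3 carries the pentafluorophenyl ring, C8 carries the trifluoroacetyl group, and C1 is the methylene end of the alkene. N3-N6 drops to a single bond, and C8-C1 drops to a single bond. The product holds a five-membered ring of N3, N6, N2, C1 and C8.

The saddle point between these two sides was located at B3LYP-D3(BJ)/def2-SVP, and the minima on both sides were optimised at that level as well. At the saddle point the reacting atoms form a ring of five atoms, and the arrangement is s-trans: the oxygen of the non-reacting carbonyl group on C8 stands on the side of its bond to C8 away from the double bond C8-C1. Every other level discussed here is a single point on those structures. How high is the barrier on them, and what is the reaction energy? How far apart do the numbers stand when the level changes and the structures stay?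

What follows is electronic energy at B3LYP-D3(BJ)/def2-SVP in the gas phase, with each barrier counted from the separated molecules, wherever nothing else is named. The step on its geometry's own level comes with an 8.0 kcal/mol barrier above the separated molecules, in electronic energy at B3LYP-D3(BJ)/def2-SVP in the gas phase. Its counterpart for the two sides is a -23.7 kcal/mol reaction energy between the separate, relaxed molecules of the two sides, in electronic energy at B3LYP-D3(BJ)/def2-SVP in the gas phase.

The next two levels share one functional and differ in basis set. The first of them gives a 13.6 kcal/mol barrier above the separated molecules, in electronic energy at M06-2X/6-311+G(d,p)//B3LYP-D3(BJ)/def2-SVP in the gas phase. For the overall step it has a -27.1 kcal/mol reaction energy between the separate, relaxed molecules of the two sides, in electronic energy at M06-2X/6-311+G(d,p)//B3LYP-D3(BJ)/def2-SVP in the gas phase. With B3LYP-D3(BJ)/def2-SVP as the reference, M06-2X/6-311+G(d,p)//B3LYP-D3(BJ)/def2-SVP gives a barrier, counted from the separated molecules, that is 5.6 kcal/mol higher, in electronic energy in the gas phase. The second basis set brings a 17.8 kcal/mol barrier above the separated molecules, in electronic energy at M06-2X/def2-TZVP//B3LYP-D3(BJ)/def2-SVP in the gas phase. Beside it stands a -22.8 kcal/mol reaction energy between the separate, relaxed molecules of the two sides, in electronic energy at M06-2X/def2-TZVP//B3LYP-D3(BJ)/def2-SVP in the gas phase. With B3LYP-D3(BJ)/def2-SVP as the reference, M06-2X/def2-TZVP//B3LYP-D3(BJ)/def2-SVP gives a barrier, counted from the separated molecules, that is 9.8 kcal/mol higher, in electronic energy in the gas phase.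

Another functional on that last basis set yields a 12.5 kcal/mol barrier above the separated molecules, in electronic energy at PBE0-D3(BJ)/def2-TZVP//B3LYP-D3(BJ)/def2-SVP in the gas phase. The overall step there has a -25.8 kcal/mol reaction energy between the separate, relaxed molecules of the two sides, in electronic energy at PBE0-D3(BJ)/def2-TZVP//B3LYP-D3(BJ)/def2-SVP in the gas phase. With B3LYP-D3(BJ)/def2-SVP as the reference, PBE0-D3(BJ)/def2-TZVP//B3LYP-D3(BJ)/def2-SVP gives a barrier, counted from the separated molecules, that is 4.5 kcal/mol higher, in electronic energy in the gas phase.

Two further functionals on the same basis set remain. The first of the pair returns a 15.4 kcal/mol barrier above the separated molecules, in electronic energy at ωB97M-V/def2-TZVP//B3LYP-D3(BJ)/def2-SVP in the gas phase, along with a -27.0 kcal/mol reaction energy between the separate, relaxed molecules of the two sides, in electronic energy at ωB97M-V/def2-TZVP//B3LYP-D3(BJ)/def2-SVP in the gas phase. With B3LYP-D3(BJ)/def2-SVP as the reference, ωB97M-V/def2-TZVP//B3LYP-D3(BJ)/def2-SVP gives a barrier, counted from the separated molecules, that is 7.4 kcal/mol higher, in electronic energy in the gas phase. The second of the pair returns an 18.4 kcal/mol barrier above the separated molecules, in electronic energy at ωB97X-D/def2-TZVP//B3LYP-D3(BJ)/def2-SVP in the gas phase, along with a -23.8 kcal/mol reaction energy between the separate, relaxed molecules of the two sides, in electronic energy at ωB97X-D/def2-TZVP//B3LYP-D3(BJ)/def2-SVP in the gas phase. With B3LYP-D3(BJ)/def2-SVP as the reference, ωB97X-D/def2-TZVP//B3LYP-D3(BJ)/def2-SVP gives a barrier, counted from the separated molecules, that is 10.4 kcal/mol higher, in electronic energy in the gas phase.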